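How high is the barrier when this ring moves? Turn to the drawing: `C/C(=[N:6]\[C:5]([N:2]1[CH2:7][CH2:3][O:4][CH2:8][CH2:1]1)=N\c1ccccc1)N(c1ccccc1)Cc1ccccc1`. Both energies and geometries were taken from OrbMol v2, which is a neural network potential. Now read the structure with me. The morpholine ring runs C1-C8-O4-C3-C7-N2 and closes back on C1, with O4 facing N2 across the ring. No bond forms or breaks: this is a morpholine ring moving out of its chair. Which groups ride on it? The ring carbons hold only hydrogens, and everything else hangs from N2. That nitrogen is bonded to C5, and C5 carries an imine nitrogen with a phenyl ring, together with N6. From N6 the chain passes to a carbon holding a methyl group and a nitrogen that bears a benzyl group and a phenyl ring.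

The drawing leaves the shape open, and you have to ask for it. Where does the ring begin and end? From the chair the ring goes over to a twist-boat. What happens to the geometry at N2, the atom that carries the chain? The total of the bond angles around N2 reads 359° at the saddle point, against about 360° in the chair and about 360° in the twist-boat. Does the link from the ring to C5 keep its shape? At the saddle point the departure from flat about C5-N2 comes to about 5°. How deeply is the ring puckered along the way? The total pucker of the ring reads 0.57 Å in the transition structure, against 0.55 Å in the chair and 0.73 Å in the twist-boat.

Before the energies, a word on where they come from. The potential was built to copy ωB97M-V with def2-TZVPD. Now read them in order. The scale is gas-phase electronic energy, from the first minimum. The answer to the opening question is a saddle point 8.8 kcal/mol above the start. The path started from a single initial conformer. The twist-boat is held in place by 4.9 kcal/mol for the reverse step. Counted from the start, the final form is 3.9 kcal/mol higher. The step stops before the inverted chair, which was not computed.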